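The reaction as drawn, `CC(=O)[c:12]1[cH:9][cH:11][cH:2][c:13]([O:7][CH2:8][CH:1]=[CH2:6])[cH:10]1>>CC(=O)[C:12]1=[CH:9][CH:11]=[CH:2][C:13](=[O:7])[C@H:10]1[CH2:6][CH:1]=[CH2:8]`, has an acetyl group on ring carbon C12 and an allyloxy chain on C13, and the ring carbon C10 stands between those two. C10 carries one hydrogen. C2 is the other ring carbon next to C13, and in this product it still has its hydrogen and bears no chain. Along the chain, O7 is bonded to the methylene carbon C8, C8 to C1, and C1 to the terminal carbon C6 through a double bond.

Now compare the two ends of the arrow. On the right, the allyl group sits on C10 and is attached through C6, the old alkene end, so the chain has turned end for end on its way from oxygen to carbon. C10-C6 is the new bond and O7-C8 breaks. This is the Claisen rearrangement of an aryl allyl ether. Within the chain, C8-C1 rises to a double bond and C1-C6 drops to a single bond, so C8 is now the terminal alkene carbon. C13-O7 rises to a double bond, which makes O7 a ketone oxygen. C10 holds its hydrogen and the new carbon substituent, so it has four single bonds, and C10-C13 and C12-C10 drop to single bonds. The remaining ring bonds swap: C2-C11 and C9-C12 rise to double bonds, while C13-C2 and C11-C9 drop to single bonds. The benzene ring of the ether has become a cyclohexadienone, with the acetyl group on C12, now a carbon of a ring double bond.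

In the optimised saddle point, C13, O7, C8, C1, C6 and C10 form a ring in the shape of a chair. How high does that chair stand?

Each number in a solvent rests on single points at the gas-phase geometries, in electronic energy at B3LYP-D3(BJ)/def2-SVP, and is set against the gas phase; the barrier is counted from the minimum at the reactant end of the path; up to 0.5 kcal/mol counts as about the same. The calculation gives this step a barrier of 31.8 kcal/mol in the gas phase. For acetonitrile, the conductor-like model lowers the barrier by 1.1 kcal/mol; SMD lowers it by 0.5 kcal/mol: the second counts as about the same as in the gas phase. For toluene, the conductor-like model lowers the barrier by 0.6 kcal/mol; SMD lowers it by 0.2 kcal/mol: the second counts as about the same as in the gas phase. Acetonitrile and toluene leave the barrier about where the other does, 0.5 kcal/mol apart, both in the conductor-like model. The charges are IAO charges. The labelled atoms as drawn are the ring carbons C2, C9, C10, C11, C12 and C13, the oxygen O7 and the chain carbons C8, C1 and C6; at them C10-C6 forms, O7-C8 breaks, C13-O7 and C8-C1 rise to double bonds, C1-C6 drops to a single bond, and the ring bonds C10-C13, C12-C10, C13-C2, C2-C11, C11-C9 and C9-C12 change order. The labelled atoms bear 0.16 e more charge, whatever its sign, at the transition state than at the reactant end of the path. In every 100 steps computed alike whose labelled atoms bear over 0.10 e more charge, signs aside, at the transition state, acetonitrile in the conductor-like model lowers the barrier in 64, raises it in 15 and leaves it about the same in 21: this step belongs to the 64 with the lower barrier; in SMD acetonitrile leaves this step's barrier about the same.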